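Groups at the reacting atoms, read from `CC(C)[C:7]1=[CH:8][C:9](=O)[C@H:3]1C`: an isopropyl group sits on C7, a methyl group and a hydrogen on C3, a hydrogen on C8, and a doubly bonded oxygen on C9. The product side is `CC(C)/[C:7]([CH:8]=[C:9]=O)=[CH:3]\C`. The step drawn here, read from left to right, is an electrocyclic ring opening of a cyclobutenone to a vinylketene. The reactant is a four-membered ring holding one carbon-carbon double bond and a ketone, and its methyl-bearing carbon is drawn as a stereocentre. The product has no ring: it is an open chain with a ketene end. C9-C3 breaks, which cuts the ring between the carbonyl carbon and the methyl-bearing carbon. The drawing joins no new pair of atoms. C7-C3 rises to a double bond, which removes the stereocentre at C3. C8-C7 drops to a single bond. C9-C8 rises to a double bond, and C9 then carries two double bonds, one to C8 and one to oxygen.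

Only the level of the energy changes: the geometries are those of B3LYP-D3(BJ)/def2-SVP; the comparison is of electronic energies in the gas phase; a reaction energy is the difference between the reactant and the product, each at its lowest located minimum. At M06-2X/def2-TZVP this step's reaction energy is 0.0 kcal/mol; at ωB97M-V/def2-TZVP it is 2.5 kcal/mol, a shift of +2.5 kcal/mol. In this class, with 919 steps counted, the shift has its median at +2.5 kcal/mol; +2.0 kcal/mol to +3.1 kcal/mol holds eight of ten; among those counted, this step lies inside that span. Given a further step of the class, the estimate of the reaction energy at ωB97M-V/def2-TZVP is the value at M06-2X/def2-TZVP plus 2.5 kcal/mol, allowing 0.6 kcal/mol, as far as that span reaches from the median; the margin tells how well the one level can stand in for the other in this class, not how accurate either is. Worked on this step, 0.0 kcal/mol plus 2.5 kcal/mol makes 2.5 kcal/mol: the value at ωB97M-V/def2-TZVP, to the tenth.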